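Study note on one step, drawn with its labels: `C[Si](C)(C)c1cc[c:3](-[c:2]2[n:4][o:9][c:6](=O)[o:7]2)s1>>C[Si](C)(C)c1cc[c:3]([N:4]=[C:2]=[O:7])s1.O=[C:6]=[O:9]`.

On seeing these structures the forecaster thought of a single concerted fragmentation of the ring. As drawn, from left to right, this step is a loss of carbon dioxide from a dioxazolone to an isocyanate (the Lossen type).

Before going on, I read the left side atom by atom. The five-membered ring runs C2, N4, O9, C6, O7 and back to C2, and C6 also carries a carbonyl oxygen outside the ring. C2 holds the thiophene through C3. The trimethylsilyl group stands on the thiophene carbon at the other side of the sulfur.

Now the right side. C3 is bonded to N4, and N4 is joined through C2 to O7 in a cumulated chain. C6 leaves with O9 and its carbonyl oxygen as carbon dioxide. So one bond forms, C3-N4, and three bonds break: C3-C2, N4-O9 and C6-O7. C2 and N4 are neighbours in the ring, so C3 moves across that one ring bond. C2 keeps N4 and O7, and C6 keeps O9. C2-O7 rises to a double bond, and O9-C6 gains double-bond character. The sulfur, the silicon and their groups stay as drawn on both sides.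

Back to the forecast. The forecaster argued that loss of carbon dioxide and formation of the isocyanate should give a large driving force. It concluded that the transition state should be neither very early nor very late but central. The forecaster judged N4-O9 to be the weakest bond, so that bond should be the most advanced of the breaking bonds. It expected a clear stretch there beyond the normal length. The forecaster reasoned that carbon dioxide would leave once the ring had opened at nitrogen, so C6-O7 should lag and be stretched less. The forecaster reasoned that moderate heating would be enough for such a ring, and it pictured a barrier lowered by the electron-rich thienyl group.

Now the energies. Unless something else is named, barriers are counted from the reactant at its lowest located minimum and given in free energy (low modes after Grimme, 1 atm), in the gas phase, at ωB97M-V/def2-TZVP//B3LYP-D3(BJ)/def2-SVP. The overall balance of the step is a -49.9 kcal/mol reaction energy in free energy (low modes after Grimme, 1 atm) between the separate, relaxed molecules of the two sides at ωB97M-V/def2-TZVP//B3LYP-D3(BJ)/def2-SVP in the gas phase. To get across, the molecule faces a barrier that comes to 40.5 kcal/mol in free energy (low modes after Grimme, 1 atm) above the reactant at its lowest located minimum at ωB97M-V/def2-TZVP//B3LYP-D3(BJ)/def2-SVP in the gas phase. The blind forecast of 30.0 kcal/mol for the barrier in free energy (low modes after Grimme, 1 atm) above the reactant at its lowest located minimum at ωB97M-V/def2-TZVP//B3LYP-D3(BJ)/def2-SVP in the gas phase came out 10.5 kcal/mol too low.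

Next come the ring bonds. The optimised reactant has N4-O9 measuring 1.41 Å at the reactant end of the path, and the saddle point has N4-O9 measuring 1.95 Å at the transition state. The forecast of 1.95 Å for N4-O9 came out exactly right, which counts as a hit.

The other ring bond needs the same check. The reactant starts with C6-O7 measuring 1.38 Å at the reactant end of the path, and the saddle point shows C6-O7 measuring 2.04 Å at the transition state. For this bond, the forecast of 1.75 Å for C6-O7 came out 0.29 Å too short.

The migrating carbon comes next. The reactant end has C3-C2 measuring 1.44 Å at the reactant end of the path, and the saddle point has C3-C2 measuring 1.50 Å at the transition state. The new contact stands at C3-N4 measuring 2.11 Å and ends as C3-N4 measuring 1.37 Å at the product end of the path.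

How far has each bond come? Here by bond order is meant the Wiberg bond order in the IAO basis, by charge the IAO charge, at B3LYP-D3(BJ)/def2-SVP. The two ring bonds at the saddle point show N4-O9 with a bond order of 0.34 at the transition state and C6-O7 with a bond order of 0.25. The two bonds at the migrating carbon show C3-C2 with a bond order of 0.90 and C3-N4 with a bond order of 0.20. The pair that ends up double shows C2-O7 with a bond order of 1.47 and O9-C6 with a bond order of 1.65.

A quick look at the ring oxygens belongs here too. O9 carries -0.21 e on O9 at the reactant end of the path and -0.32 e on O9 at the transition state. O7 carries -0.30 e on O7 at the reactant end of the path and -0.46 e on O7 at the transition state.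

Now the same bonds as shares of their whole change. For the ring, N4-O9 stands at 66% of its change in bond order, and C6-O7 stands at 75% of its change in bond order. The forecast that N4-O9 would lead and C6-O7 would lag does not hold: C6-O7 is further along and is stretched more. For the migrating carbon, C3-C2 stands at 19% of its change in bond order, and C3-N4 stands at 17% of its change in bond order. C3-C2 and C3-N4 are about equally far along at the transition state. On average the four forming and breaking bonds stand at 44% of their change in bond order at the transition state. The blind forecast that the transition state would be central holds: this is a central transition state.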